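In `C[CH2:3][CH:6](N)[N:4]=[CH2:5]` the carbon C6 carries four different neighbours: an amino group, one hydrogen, the imine nitrogen N4, and the methylene carbon C3 of an ethyl group. N4 is doubly bonded to the terminal methylene carbon C5, and H5 is one of the two hydrogens on C5. The products are `N[CH:6]=[N+:4]=[CH-:5]` and ethane, `C[CH3:3]`. Reading one side against the other shows which bonds have to change. C6-C3 breaks, so the ethyl group leaves the carbon that holds the amino group. C5-H5 breaks, and C3-H5 forms, so the departing ethyl group takes its sixth hydrogen from the imine end of the same molecule. C6-N4, drawn single in the reactant, rises to a double bond in the product, where N4 is drawn with a positive formal charge between two double bonds and C5 with a negative one. The amino group stays on C6 throughout and the methyl end of the ethyl group is untouched. At the saddle point the reacting atoms C3, C6, N4, C5 and H5 form a ring of five atoms, along which the hydrogen passes from C5 to C3.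

The open questions concern energy. How high is the barrier for this loss of ethane, and how far does the number move when the level is changed while the geometries stay as they are? The convention comes before any number: the level is B3LYP-D3(BJ)/def2-SVP in the gas phase and the energies are given in electronic energy, unless something else is named; a barrier is counted from the minimum at the reactant end of the path. For the saddle point, with the saddle point and the minima on both sides kept as optimised at B3LYP-D3(BJ)/def2-SVP, the barrier in electronic energy above the minimum at the reactant end of the path in the gas phase comes to 68.1 kcal/mol at B3LYP-D3(BJ)/def2-SVP, 67.7 kcal/mol at B3LYP/def2-SVP, 77.2 kcal/mol at M06-2X/def2-TZVP and 76.8 kcal/mol at ωB97M-V/def2-TZVP.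

The two ends of the path are described next, in the same order of levels. At the geometry's own level the calculation finds a 34.9 kcal/mol reaction energy in electronic energy between the minima at the two ends of the path at B3LYP-D3(BJ)/def2-SVP in the gas phase. With the dispersion term left out, the result is a 32.7 kcal/mol reaction energy in electronic energy between the minima at the two ends of the path at B3LYP/def2-SVP//B3LYP-D3(BJ)/def2-SVP in the gas phase. The third level yields a 40.2 kcal/mol reaction energy in electronic energy between the minima at the two ends of the path at M06-2X/def2-TZVP//B3LYP-D3(BJ)/def2-SVP in the gas phase. The fourth yields a 41.3 kcal/mol reaction energy in electronic energy between the minima at the two ends of the path at ωB97M-V/def2-TZVP//B3LYP-D3(BJ)/def2-SVP in the gas phase.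

What remains is the size of each shift in the barrier against the level of the geometry. For the dispersion term, at B3LYP-D3(BJ)/def2-SVP, in electronic energy, the D3(BJ) dispersion term moves the barrier, counted from the minimum at the reactant end of the path, by 0.4 kcal/mol, which counts as about the same. For the next level, in electronic energy in the gas phase, the change from B3LYP-D3(BJ)/def2-SVP to M06-2X/def2-TZVP//B3LYP-D3(BJ)/def2-SVP raises the barrier, counted from the minimum at the reactant end of the path, by 9.0 kcal/mol. Finally, in electronic energy in the gas phase, the change from B3LYP-D3(BJ)/def2-SVP to ωB97M-V/def2-TZVP//B3LYP-D3(BJ)/def2-SVP raises the barrier, counted from the minimum at the reactant end of the path, by 8.7 kcal/mol.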